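`C/N=[CH:2]\[O:5][CH:8]=O`

A ring of four atoms, C2, O5, C8 and H8, stands at the saddle point of the reaction `C/N=[CH:2]\[O:5][CH:8]=O>>CN=[CH2:2].O=[C:8]=[O:5]`. The class of this step gathers steps that start from one molecule, drawn from two public data sets and recomputed at one level, in each of which, as here, a carbon-hydrogen bond forms, a carbon-hydrogen bond breaks, a carbon-oxygen bond breaks and a carbon-oxygen single bond becomes a double bond. Membership goes by the changing bonds and by which of them share an atom, not by what else the molecule bears; the largest member has 9 non-hydrogen atoms.

The reactant `C/N=[CH:2]\[O:5][CH:8]=O` is an open chain of six non-hydrogen atoms. A methyl group stands on the nitrogen, and the nitrogen is joined by a double bond to C2. C2 bears one hydrogen and a single bond to O5. O5 links C2 to C8, a formyl carbon that bears H8 and a doubly bonded oxygen. C2 and C8 have O5 as their sole link. The C2-H8 bond forms and the C8-H8 bond breaks: the hydrogen of the formyl group ends on the carbon that carries the double bond to nitrogen. In the same step the C2-O5 bond breaks and O5-C8 rises to a double bond. The chain separates at C2-O5 into two molecules. In the imine `[CH2:2]=NC`, C2 bears two hydrogens and no oxygen. Carbon dioxide, `O=[C:8]=[O:5]`, has C8 with double bonds to O5 and to the other oxygen.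

B3LYP-D3(BJ)/def2-SVP for energies, geometries and harmonic frequencies alike, an ideal gas at 298.15 K and 1 atm; in this class one molecule passes through the saddle point, and barriers count from the minimum at the reactant end of the path. From electronic to Gibbs free energy a barrier adds three changes: zero-point energy, thermal enthalpy, and entropy times minus the temperature. A correction of -4.1 kcal/mol leads from this step's barrier of 53.9 kcal/mol in electronic energy to 49.8 kcal/mol in free energy. A lone molecule gives up neither its translation nor much of its rotation on the way up, so the entropy term stays small: -0.4 kcal/mol. The class is counted over 63 steps: their median correction is -4.1 kcal/mol, and four in five of them fall between -5.7 kcal/mol and -2.8 kcal/mol; the step told here lies inside that range. With only the electronic barrier of a further step in hand: take off 4.1 kcal/mol, keep 1.6 kcal/mol as margin; at least four of five counted steps lay inside. Here: 49.8 kcal/mol with the median correction, 49.8 kcal/mol by the calculation: 0.0 kcal/mol apart, inside the margin.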